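The question: how high is the barrier of the step `COc1cccc([C:9]2=[CH:3][CH2:8][C:6](=O)[O:4][C@H:2]2C)c1>>COc1cccc(/[C:9]([CH:3]=[CH2:8])=[CH:2]/C)c1.O=[C:6]=[O:4]`, and which number does that word stand for?

The reactant holds a six-membered ring with an ester group in it. C2 bears a methyl group and is bonded to the ester oxygen O4. C9, next to C2, bears the methoxyphenyl group and is drawn double to C3. C3 is joined to the methylene carbon C8, and C8 to the carbonyl carbon C6. As drawn, C2-O4 and C8-C6 break. C8-C3 and C9-C2 each rise to a double bond, C3-C9 drops to a single bond, and O4-C6 rises to a double bond in carbon dioxide.

The step drawn here, read from left to right, is a retro-hetero-Diels-Alder loss of carbon dioxide from a 3,6-dihydro-2-pyranone to a diene.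

The forecaster reasoned that two strong sigma bonds must stretch considerably before the gain of the new pi bonds is felt. It expected the aryl group on C9 to help somewhat, stabilising partial radical or cationic character at that atom, though it was mistaken to put cationic character there: breaking C2-O4 would place that on C2 and C3, the ends of the allyl unit. The methyl group on C2 should likewise stabilise the developing double bond. The forecaster concluded that these two groups would only partly offset the cost. For the reaction energy, the forecaster reasoned that two lost sigma bonds would stand against a new carbon-carbon pi bond and a strong carbon-oxygen pi bond. It expected the conjugation of the new diene with the aryl ring and the stability of carbon dioxide to make the step downhill even on the purely electronic scale.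

The level is ωB97M-V/def2-TZVP//B3LYP-D3(BJ)/def2-SVP in the gas phase and the energies are given in electronic energy, unless something else is named; a barrier is counted from the reactant at its lowest located minimum.

The calculation gives a barrier of 50.5 kcal/mol in electronic energy above the reactant at its lowest located minimum at ωB97M-V/def2-TZVP//B3LYP-D3(BJ)/def2-SVP in the gas phase.

The blind forecast of 37.0 kcal/mol for the barrier in electronic energy above the reactant at its lowest located minimum at ωB97M-V/def2-TZVP//B3LYP-D3(BJ)/def2-SVP in the gas phase came out 13.5 kcal/mol too low.

Zero-point energy enters next, and the step has a barrier of 47.7 kcal/mol in electronic energy with zero-point energy above the reactant at its lowest located minimum at ωB97M-V/def2-TZVP//B3LYP-D3(BJ)/def2-SVP in the gas phase. The enthalpy scale brings a barrier of 48.0 kcal/mol in enthalpy above the reactant at its lowest located minimum at ωB97M-V/def2-TZVP//B3LYP-D3(BJ)/def2-SVP in the gas phase. The harmonic treatment of free energy yields a barrier of 47.7 kcal/mol in free energy (harmonic, 1 atm) above the reactant at its lowest located minimum at ωB97M-V/def2-TZVP//B3LYP-D3(BJ)/def2-SVP in the gas phase.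

The treatment of low modes after Grimme places each vibration's entropy between that of a harmonic oscillator and that of a free rotor, the closer to the rotor the softer the vibration, while zero-point energy and enthalpy stay harmonic.

This treatment yields a barrier of 47.5 kcal/mol in free energy (low modes after Grimme, 1 atm) above the reactant at its lowest located minimum at ωB97M-V/def2-TZVP//B3LYP-D3(BJ)/def2-SVP in the gas phase. Moving to the other standard state, the harmonic route yields a barrier of 47.7 kcal/mol in free energy (harmonic, 1 M) above the reactant at its lowest located minimum at ωB97M-V/def2-TZVP//B3LYP-D3(BJ)/def2-SVP in the gas phase. The route after Grimme yields a barrier of 47.5 kcal/mol in free energy (low modes after Grimme, 1 M) above the reactant at its lowest located minimum at ωB97M-V/def2-TZVP//B3LYP-D3(BJ)/def2-SVP in the gas phase.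

Now to where the step leads. The path ends with a reaction energy of 3.7 kcal/mol in electronic energy between the minima at the two ends of the path at ωB97M-V/def2-TZVP//B3LYP-D3(BJ)/def2-SVP in the gas phase. The same two minima show a reaction energy of 3.0 kcal/mol in electronic energy between the minima at the two ends of the path at B3LYP-D3(BJ)/def2-SVP in the gas phase. The products show a reaction energy of 5.5 kcal/mol in electronic energy between the separate, relaxed molecules of the two sides at ωB97M-V/def2-TZVP//B3LYP-D3(BJ)/def2-SVP in the gas phase.

The blind forecast of -12.0 kcal/mol for the reaction energy in electronic energy between the separate, relaxed molecules of the two sides at ωB97M-V/def2-TZVP//B3LYP-D3(BJ)/def2-SVP in the gas phase came out 17.5 kcal/mol too low.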